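All four paths start from the same two molecules, so let us draw those on the board. One partner is the diene `C[C:5]([CH:9]=[CH2:2])=[CH2:8]`, the other the thioketone `C[C:3](c1ccccc1)=[S:4]`. In the diene, C5 carries a methyl group and is double-bonded to the methylene end C8, while C9 is double-bonded to the methylene end C2. In the thioketone, C3 carries a methyl group and a phenyl group and is double-bonded to S4. Whichever way the partners meet, the reacting atoms form a ring of six atoms at the transition state, and two new bonds close that ring. C5-C9 rises to a double bond. C8-C5 drops to a single bond, C9-C2 drops to a single bond, and C3-S4 drops to a single bond. All of this is common ground.

The fork lies in which diene end takes which atom of the thioketone. In one orientation, `C[C:5]([CH:9]=[CH2:2])=[CH2:8].C[C:3](c1ccccc1)=[S:4]>>C[C:5]1=[CH:9][CH2:2][S:4][C@@:3](C)(c2ccccc2)[CH2:8]1`, C8-C3 forms and C2-S4 forms, and the product is `C[C:5]1=[CH:9][CH2:2][S:4][C@@:3](C)(c2ccccc2)[CH2:8]1`, with the sulfur on C2, the diene end bonded to C9. In the other orientation, `C[C:5]([CH:9]=[CH2:2])=[CH2:8].C[C:3](c1ccccc1)=[S:4]>>C[C:5]1=[CH:9][CH2:2][C@@:3](C)(c2ccccc2)[S:4][CH2:8]1`, C2-C3 forms and C8-S4 forms, and the product is `C[C:5]1=[CH:9][CH2:2][C@@:3](C)(c2ccccc2)[S:4][CH2:8]1`, with the sulfur on C8, the diene end bonded to C5. Each orientation comes in an endo and an exo form, with phenyl as the reference group. Four named paths then stand on the board: endo sulfur opposite inner substituent, exo sulfur near inner substituent, endo sulfur near inner substituent and exo sulfur opposite inner substituent. The two named opposite belong to the first orientation, the two named near to the second.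

For the bonds and atoms we are about to look at, bond orders are Wiberg bond orders in the IAO basis and charges are IAO charges, at B3LYP-D3(BJ)/def2-SVP. What is open? How far have the two forming bonds come at each transition state? What barrier does each path have? And what sets the transition states apart from one another?

We walk the four in turn, from the separated partners to the saddle point. With C8 meeting C3 and C2 meeting S4 in the endo form, the two forming bonds have made 35% of their change in bond order on average at the transition state of the endo sulfur opposite inner substituent path. Now we swap the ends, with C2 meeting C3 and C8 meeting S4, and in the exo form the two forming bonds have made 37% of their change in bond order on average at the transition state of the exo sulfur near inner substituent path. In the endo form of that same orientation, the two forming bonds have made 37% of their change in bond order on average at the transition state of the endo sulfur near inner substituent path. Back with sulfur opposite, in the exo form, the two forming bonds have made 37% of their change in bond order on average at the transition state of the exo sulfur opposite inner substituent path. Looking across the set, the transition state is early in all four paths.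

Now to heights. Here the level is ωB97M-V/def2-TZVP//B3LYP-D3(BJ)/def2-SVP in the gas phase, energies are told in electronic energy and a barrier is measured from the separated molecules, save where something else is named. Laying the four out on the board, in rising order of the barrier in electronic energy above the separated molecules at ωB97M-V/def2-TZVP//B3LYP-D3(BJ)/def2-SVP in the gas phase: the endo sulfur opposite inner substituent path, 12.2 kcal/mol; the endo sulfur near inner substituent path, 13.4 kcal/mol, and the exo sulfur opposite inner substituent path, 13.7 kcal/mol, and the exo sulfur near inner substituent path, 14.0 kcal/mol, about the same. Take the pair of endo paths, which differ in where sulfur lands. Of these two, the endo sulfur opposite inner substituent path is favoured over the endo sulfur near inner substituent path, of the paths computed. In numbers, the barrier in electronic energy above the separated molecules at ωB97M-V/def2-TZVP//B3LYP-D3(BJ)/def2-SVP in the gas phase of the endo sulfur opposite inner substituent path lies 1.2 kcal/mol below that of the endo sulfur near inner substituent path. The exo paths enter the same comparison: the barrier in electronic energy above the separated molecules at ωB97M-V/def2-TZVP//B3LYP-D3(BJ)/def2-SVP in the gas phase of the exo sulfur opposite inner substituent path lies 1.5 kcal/mol above that of the endo sulfur opposite inner substituent path. Across the fork, the barrier in electronic energy above the separated molecules at ωB97M-V/def2-TZVP//B3LYP-D3(BJ)/def2-SVP in the gas phase of the endo sulfur opposite inner substituent path lies 1.8 kcal/mol below that of the exo sulfur near inner substituent path.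

What differs between the transition states? How evenly do the two forming bonds share the work at the saddle point? In rising order of the synchronicity at the transition state: the exo sulfur near inner substituent path, 0.84, and the endo sulfur near inner substituent path, 0.86, about the same; the exo sulfur opposite inner substituent path, 0.93, and the endo sulfur opposite inner substituent path, 0.95, about the same. In bond terms, at the transition state of the endo sulfur opposite inner substituent path, C2-S4 and C8-C3 are about equally far along.

S4 changes partner between the two orientations, moving from C2 to C8. What charge does it carry at the saddle point? In rising order of the charge on S4 at the transition state: the endo sulfur opposite inner substituent path, -0.10 e, and the exo sulfur opposite inner substituent path, -0.08 e, about the same; the endo sulfur near inner substituent path, -0.05 e, and the exo sulfur near inner substituent path, -0.05 e, about the same. Its old partner in the double bond is C3. On that atom the two endo paths show a charge of -0.06 e on C3 at the transition state of the endo sulfur opposite inner substituent path and a charge of -0.08 e on C3 at the transition state of the endo sulfur near inner substituent path.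

Then the far side of each path, the products. What reaction energy does each path come to? In rising order of the reaction energy in electronic energy between the separate, relaxed molecules of the two sides at ωB97M-V/def2-TZVP//B3LYP-D3(BJ)/def2-SVP in the gas phase: the endo sulfur opposite inner substituent path, -39.1 kcal/mol, and the exo sulfur opposite inner substituent path, -39.1 kcal/mol, and the endo sulfur near inner substituent path, -38.9 kcal/mol, and the exo sulfur near inner substituent path, -38.8 kcal/mol, about the same.

Last, we return to the pair of endo paths, with the barriers from the step that supplied the geometries. One of the two shows a 6.1 kcal/mol barrier in electronic energy above the separated molecules at B3LYP-D3(BJ)/def2-SVP in the gas phase on the endo sulfur opposite inner substituent path. The other shows a 7.3 kcal/mol barrier in electronic energy above the separated molecules at B3LYP-D3(BJ)/def2-SVP in the gas phase on the endo sulfur near inner substituent path.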